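What has to happen to the bonds of `O=C(O)[C:3]([C:6](=[O:1])[N:9](O)[CH3:4])=[CH2:10]` for it to fall apart into `O[N:9]=[CH2:4]` and `O=C(O)[C:3](=[C:6]=[O:1])[CH3:10]`? C4-H4 breaks and N9-C6 breaks, while C10-H4 forms. The hydrogen H4 leaves the methyl carbon C4 on nitrogen and arrives at the methylene end C10. Around these changes the drawn structures are redrawn as well: C4-N9 rises to a double bond, C6-C3 rises to a double bond, and C3-C10 drops to a single bond. The carboxylic acid group on C3 and the hydroxyl group on N9 are the same on both sides of the arrow.

Through what arrangement does the hydrogen travel? At the saddle point the reacting atoms form a ring of six atoms. That saddle point, and the minima on both sides of it, were optimised at B3LYP-D3(BJ)/def2-SVP in the gas phase; every other level takes over these structures as they stand.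

A sceptic then has to ask what a barrier quoted for this step is worth. How high is it, and how does the number move when the level is changed while the structures stay put? Before any energy can be read, its convention has to be known: what follows is electronic energy at B3LYP-D3(BJ)/def2-SVP in the gas phase wherever nothing else is named, with each barrier counted from the minimum at the reactant end of the path.

What does leaving out the dispersion correction do? In the calculation, set against B3LYP-D3(BJ)/def2-SVP, B3LYP/def2-SVP//B3LYP-D3(BJ)/def2-SVP moves the barrier, counted from the minimum at the reactant end of the path, by 0.4 kcal/mol, which counts as about the same, both in electronic energy in the gas phase. And what does the step to the other level do? Here, set against B3LYP-D3(BJ)/def2-SVP, ωB97M-V/def2-TZVP//B3LYP-D3(BJ)/def2-SVP raises the barrier, counted from the minimum at the reactant end of the path, by 5.6 kcal/mol, both in electronic energy in the gas phase.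

With the shifts known, what are the barriers themselves? For this fragmentation, keeping the structures of the saddle point and of the minima on both sides as B3LYP-D3(BJ)/def2-SVP gave them, the barrier in electronic energy above the minimum at the reactant end of the path in the gas phase is 54.5 kcal/mol at B3LYP-D3(BJ)/def2-SVP, 54.9 kcal/mol at B3LYP/def2-SVP and 60.1 kcal/mol at ωB97M-V/def2-TZVP.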